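`N/[C:5](=[N:2]\O)[CH:3]=[O:9]`

Let us walk through a ring closure, and you keep your eyes on four atoms only.

The ring in which the bonds change is made of N2, C5, C3 and O9. Look at the reactant, `N/[C:5](=[N:2]\O)[CH:3]=[O:9]`. C5 carries an amino group and is drawn with a double bond to N2, and N2 in turn carries a hydroxyl group. C5 is also joined to C3, the carbon of the aldehyde group, and C3 is drawn with a double bond to O9. So you have a chain of four atoms, N2, C5, C3, O9, with a nitrogen at one end and an oxygen at the other.

Now look at the product, `N[c:5]1[n:2](O)[o:9][cH:3]1`. What is new? The two ends of the chain are joined: N2-O9 forms, and the chain has become a ring of four atoms. The amino group still stands on C5, the hydroxyl group still stands on N2, and C3 keeps its hydrogen. The whole change, written with labels, is `N/[C:5](=[N:2]\O)[CH:3]=[O:9]>>N[c:5]1[n:2](O)[o:9][cH:3]1`.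

That leaves you with questions that the drawing alone does not settle. How high is the climb when the ends of so short a chain are joined? Where on the path does the transition state lie? How far has the nitrogen-oxygen bond come at that place? Is there a resting place on the way?

Two conventions are needed, and then we set off. For the energies, the level is B3LYP-D3(BJ)/def2-SVP in the gas phase and the energies are given in electronic energy, unless something else is named; a barrier is counted from the minimum at the reactant end of the path. For the bonds, by bond order is meant the Wiberg bond order in the IAO basis, by charge the IAO charge.

Start at the reactant end of the stretch and look at the distance between the two chain ends. The calculation finds that 3% into the stretch of the path in which the bonds change, the electronic energy at B3LYP-D3(BJ)/def2-SVP in the gas phase stands at 42.3 kcal/mol above the minimum at the reactant end of the path; N2-O9 is 2.25 Å long (bond order 0.10).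

Does the path pause anywhere between here and the ring? According to the calculation, the path has a single stage.

Next, ask where the new bond reaches its midpoint. The calculation places it as follows: N2-O9 is half changed at 55% of the stretch of the path in which the bonds change.

And the top of the hill, where is it? In the calculation, the transition state lies at 69% of that stretch. You can also judge its position by the bonds themselves: judged by how far the bond changes have come, the transition state is late.

How high is that top? The calculation gives a 71.8 kcal/mol barrier in electronic energy above the minimum at the reactant end of the path at B3LYP-D3(BJ)/def2-SVP in the gas phase. A second energy on the same geometries gives a 71.6 kcal/mol barrier in electronic energy above the minimum at the reactant end of the path at ωB97M-V/def2-TZVP//B3LYP-D3(BJ)/def2-SVP in the gas phase.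

Now go past the summit to the product end of the stretch. Look once again at the same pair of atoms, the nitrogen that bears the hydroxyl group and the oxygen that came from the aldehyde group, and read what holds them and where the energy stands. The calculation finds that 100% into the stretch of the path in which the bonds change, the electronic energy at B3LYP-D3(BJ)/def2-SVP in the gas phase stands at 68.6 kcal/mol above the minimum at the reactant end of the path; N2-O9 is 1.58 Å long (bond order 0.83).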